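Look first at what sits on the reacting atoms. The diene `CC[C:1]([CH:7]=[CH2:3])=[CH2:9]` carries an ethyl group on C1, while its ends C3 and C9 are plain methylene groups. The other molecule, `O=C/[CH:4]=[CH:6]/Cl`, has an aldehyde group on C4 and a chlorine atom on C6. Which bonds must change? C3-C4 forms and C9-C6 forms. C3-C7, C1-C9 and C4-C6 each drop to a single bond, and C7-C1 rises to a double bond. The product `CCC1=CC[C@@H](C=O)[C@H](Cl)C1` is a ring of six atoms, and the shape at the saddle point is endo, with the aldehyde carbonyl group s-cis to the reacting C4-C6 double bond.

How high would you put the climb with no computer at hand? The forecaster reasoned that the ethyl group would help the diene slightly and that the aldehyde group would be the main help on the alkene side. It thought the chlorine would add some cost at the end that bonds to C9. The forecaster argued that both partners would have to pay for leaving their more stable forms before they could meet. For the reaction energy, the forecaster reasoned that trading two pi bonds for two sigma bonds should release a great deal of energy. It thought the chlorine might take a little of that back, since a vinyl chloride would become an alkyl chloride.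

Now you need an energy, and with it a convention: the level is ωB97M-V/def2-TZVP//B3LYP-D3(BJ)/def2-SVP in the gas phase and the energies are given in electronic energy, unless something else is named; a barrier is counted from the separated molecules. At the saddle point the calculation gives a 16.6 kcal/mol barrier in electronic energy above the separated molecules at ωB97M-V/def2-TZVP//B3LYP-D3(BJ)/def2-SVP in the gas phase. Concerning that climb, the blind forecast of 19.5 kcal/mol for the barrier in electronic energy above the separated molecules at ωB97M-V/def2-TZVP//B3LYP-D3(BJ)/def2-SVP in the gas phase came out 2.9 kcal/mol too high. The blind forecast of -37.0 kcal/mol for the reaction energy in electronic energy between the separate, relaxed molecules of the two sides at ωB97M-V/def2-TZVP//B3LYP-D3(BJ)/def2-SVP in the gas phase came out 10.3 kcal/mol too high.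

What happens to this number when you keep the geometries and change the level? You get a whole row of barriers: on the geometries optimised at B3LYP-D3(BJ)/def2-SVP, the saddle point's and those of the minima on both sides, the barrier in electronic energy above the separated molecules in the gas phase comes to 8.5 kcal/mol at B3LYP-D3(BJ)/def2-SVP, 19.2 kcal/mol at B3LYP/6-31G(d), 16.3 kcal/mol at M06-2X/def2-TZVP and 16.6 kcal/mol at ωB97M-V/def2-TZVP. Set against the geometry's own level, in electronic energy in the gas phase, the change from B3LYP-D3(BJ)/def2-SVP to B3LYP/6-31G(d)//B3LYP-D3(BJ)/def2-SVP raises the barrier, counted from the separated molecules, by 10.7 kcal/mol. For the next functional, in electronic energy in the gas phase, the change from B3LYP-D3(BJ)/def2-SVP to M06-2X/def2-TZVP//B3LYP-D3(BJ)/def2-SVP raises the barrier, counted from the separated molecules, by 7.8 kcal/mol.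

And what does a surrounding medium do? Take acetonitrile to begin with: going from the gas phase to a conductor-like polarizable continuum model of acetonitrile at B3LYP-D3(BJ)/def2-SVP, in electronic energy, raises the barrier, counted from the separated molecules, by 1.2 kcal/mol. With the other model of the same solvent, going from the gas phase to the SMD (solvation model based on density) continuum model of acetonitrile at B3LYP-D3(BJ)/def2-SVP, in electronic energy, moves the barrier, counted from the separated molecules, by 1.0 kcal/mol, which counts as about the same. Turning to toluene, going from the gas phase to a conductor-like polarizable continuum model of toluene at B3LYP-D3(BJ)/def2-SVP, in electronic energy, moves the barrier, counted from the separated molecules, by 0.7 kcal/mol, which counts as about the same. Finally, going from the gas phase to the SMD (solvation model based on density) continuum model of toluene at B3LYP-D3(BJ)/def2-SVP, in electronic energy, moves the barrier, counted from the separated molecules, by 0.8 kcal/mol, which counts as about the same.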